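The question asks how the two paths to an alkene from one nitro compound compare, from the bonds at their transition states to their barriers. Both paths begin from one connectivity, `CSC(=S)O[C@@H](C[N+](=O)[O-])C(C)(C)C`, which the Z-alkene path takes in its mirror-image drawing, `CSC(=S)O[C@H](C[N+](=O)[O-])C(C)(C)C`, though either enantiomer can take either path, and what differs between the paths is the geometry of the new alkene: `CC(C)(C)/C=C\[N+](=O)[O-]` on the Z-alkene path, `CC(C)(C)/C=C/[N+](=O)[O-]` on the E-alkene path. The other product is the same on both sides, `CSC(=O)S`. The list of changing bonds is the same as well, and the paths go by the names of their alkenes. With labels, the Z-alkene path reads `CS[C:5](=[S:1])[O:8][C@@H:9](C(C)(C)C)[CH2:7][N+](=O)[O-]>>CS[C:5]([SH:1])=[O:8].CC(C)(C)/[CH:9]=[CH:7]\[N+](=O)[O-]`, and the E-alkene path reads `CS[C:5](=[S:1])[O:8][C@H:9](C(C)(C)C)[CH2:7][N+](=O)[O-]>>CS[C:5]([SH:1])=[O:8].CC(C)(C)/[CH:9]=[CH:7]/[N+](=O)[O-]`.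

The labels locate the reacting atoms. C9 carries the tert-butyl group and the oxygen O8. C7 carries the nitro group and, among its hydrogens, H7. C5 carries O8, the methylthio group and the doubly bound sulfur S1. H7-S1 forms and H7-C7 breaks. C9-O8 breaks in the same step. C7-C9 rises to a double bond, O8-C5 rises to a double bond, and C5-S1 drops to a single bond. H7, S1, C5, O8, C9 and C7 form a ring of six atoms at the transition state of each path.

Four questions are open. How far have the changing bonds come at each transition state? What barrier does each path have? Which path does the calculation favour, and by how much? Where do the two transition states differ?

By bond order is meant the Wiberg bond order in the IAO basis, at B3LYP-D3(BJ)/def2-SVP. Take the Z-alkene path: the optimised structure has lengths of 1.65 Å for H7-S1 and 1.35 Å for H7-C7 and 2.08 Å for C9-O8 at the Z-alkene transition state. For the moving hydrogen, H7-C7 and H7-S1 are about equally far along at the Z-alkene transition state. Turning to the E-alkene path, the computed structure has lengths of 1.69 Å for H7-S1 and 1.31 Å for H7-C7 and 2.03 Å for C9-O8 at the E-alkene transition state. On the transfer of H7 in this structure, at the E-alkene transition state, H7-C7 and H7-S1 are about equally far along. As for where each saddle point stands on its own path, the transition state is central in both paths.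

Now the heights. Energies are given in electronic energy at ωB97M-V/def2-TZVP//B3LYP-D3(BJ)/def2-SVP in the gas phase, unless something else is named, and a barrier is counted from the reactant at its lowest located minimum. The calculation gives a barrier on the Z-alkene path of 40.5 kcal/mol in electronic energy above the reactant at its lowest located minimum at B3LYP-D3(BJ)/def2-SVP in the gas phase. Its rival comes to a barrier on the E-alkene path of 33.0 kcal/mol in electronic energy above the reactant at its lowest located minimum at B3LYP-D3(BJ)/def2-SVP in the gas phase. Set side by side, going from the E-alkene path to the Z-alkene path raises the barrier in electronic energy above the reactant at its lowest located minimum at ωB97M-V/def2-TZVP//B3LYP-D3(BJ)/def2-SVP in the gas phase by 8.5 kcal/mol, from 38.8 kcal/mol to 47.3 kcal/mol. On the choice between the two, the E-alkene path is favoured over the Z-alkene path, of the paths computed.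

What sets the two transition states apart? Begin with the bond forming to sulfur: H7-S1 at the E-alkene transition state, 1.69 Å, is longer than that bond at the Z-alkene transition state, 1.65 Å. For the bond that the moving hydrogen leaves, H7-C7 at the E-alkene transition state, 1.31 Å, is shorter than that bond at the Z-alkene transition state, 1.35 Å. For the carbon-oxygen bond that breaks, C9-O8 at the Z-alkene transition state, 2.08 Å, is longer than that bond at the E-alkene transition state, 2.03 Å. Measured as shares of change, the two paths are about the same in the share of its change in bond order that H7-S1 has made, the share of its change in bond order that H7-C7 has made and the share of its change in bond order that C9-O8 has made, all at the transition state. The separated products can be compared too: the reaction energy in electronic energy between the separate, relaxed molecules of the two sides at ωB97M-V/def2-TZVP//B3LYP-D3(BJ)/def2-SVP in the gas phase on the E-alkene path, 12.0 kcal/mol, is lower than that on the Z-alkene path, 18.6 kcal/mol.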